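The ring in which the bonds change at the saddle point of `CC[c:9]1o[cH:6][cH:7][cH:8]1.C/[N:3]=[CH:5]/C1CC1>>CC[C@@:9]12O[C@@H:6]([CH:7]=[CH:8]1)[C@H:5](C1CC1)[N:3]2C` counts six atoms: C9, C8, C7 and C6 from the diene, C5 and N3 from the heterodienophile. The step drawn here, read from left to right, is a hetero-Diels-Alder reaction of a diene with a heterodienophile. C9 carries the ethyl group and C6 a hydrogen; C5 carries the cyclopropyl group and N3 the methyl group. Two bonds form, C6-C5 and C9-N3, and each joins an end of the diene to an end of the heterodienophile. The C5-N3 bond drops to a single bond, as do C6-C7 and C8-C9, while C7-C8 rises to a double bond. C7 and C8 each carry a hydrogen and gain no new partner. The ring oxygen stays bonded to C6 and C9 and bridges them in the product. The saddle point is exo, with cyclopropyl as the reference group. It and the minima on both sides were optimised at B3LYP-D3(BJ)/def2-SVP, and every other level here is a single point on those geometries.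

How high is the barrier of this step at each level? How far does its value differ from one level to the next? And what reaction energy belongs to each level?

Energies are given in electronic energy at B3LYP-D3(BJ)/def2-SVP in the gas phase and a barrier is counted from the separated molecules, unless something else is named. Two further levels stand beside that one, and the shifts come before the barriers. For the first of them, from B3LYP-D3(BJ)/def2-SVP to PBE0-D3(BJ)/def2-TZVP//B3LYP-D3(BJ)/def2-SVP the barrier, counted from the separated molecules, moves by 0.3 kcal/mol: the two values count as about the same; both barriers are in electronic energy in the gas phase. For the second, from B3LYP-D3(BJ)/def2-SVP to ωB97X-D/def2-TZVP//B3LYP-D3(BJ)/def2-SVP the barrier, counted from the separated molecules, rises by 5.4 kcal/mol; both barriers are in electronic energy in the gas phase. Set out level by level, on the geometries optimised at B3LYP-D3(BJ)/def2-SVP, the saddle point's and those of the minima on both sides, the barrier in electronic energy above the separated molecules in the gas phase comes to 24.2 kcal/mol at B3LYP-D3(BJ)/def2-SVP, 24.5 kcal/mol at PBE0-D3(BJ)/def2-TZVP and 29.6 kcal/mol at ωB97X-D/def2-TZVP.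

Now the step as a whole, from the separated diene and heterodienophile to the bicyclic product `CC[C@]12C=C[C@H](O1)[C@H](C1CC1)N2C`, with both new bonds in place. The calculation assigns this step a -0.1 kcal/mol reaction energy at B3LYP-D3(BJ)/def2-SVP in the gas phase, in electronic energy, between the separate, relaxed molecules of the two sides. Single-point energies then yield a -2.8 kcal/mol reaction energy at PBE0-D3(BJ)/def2-TZVP//B3LYP-D3(BJ)/def2-SVP in the gas phase, in electronic energy, between the separate, relaxed molecules of the two sides. The remaining level closes the series with a -0.1 kcal/mol reaction energy at ωB97X-D/def2-TZVP//B3LYP-D3(BJ)/def2-SVP in the gas phase, in electronic energy, between the separate, relaxed molecules of the two sides.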